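The forecaster could see the structures, the bonds that change, the level, the medium and the question put to it; it could see no number of the calculation. Drawn with labels on the reacting atoms, the reaction runs `C[C:5]1=[C:2](C)[C@@H:8](c2cccnc2)[C:4]1=O>>C[C:5](/[C:2](C)=[CH:8]/c1cccnc1)=[C:4]=O`.

As drawn, from left to right, this step is an electrocyclic ring opening of a cyclobutenone to a vinylketene.

What can anyone read off the drawing? The reactant is a four-membered ring with a ketone carbon, a saturated carbon and a double bond between two carbons that each carry a methyl group. The saturated carbon carries one hydrogen and a pyridine ring. The ring atoms run C4, C5, C2, C8 and back to C4, with C4 as the carbonyl carbon and C8 as the saturated carbon. C4-C8 breaks, and the ring goes with it. C4-C5 rises to a double bond, C2-C8 rises to a double bond, and C5-C2 drops to a single bond. The product chain runs from the pyridine ring through C8, C2 and C5 to C4 and the oxygen. C2 and C5 keep their methyl groups, and C8 keeps its hydrogen. Nothing leaves and nothing joins, with one molecule on each side of the arrow.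

What would the barrier be, to somebody with only these structures? The forecaster reasoned that a p orbital developing on C8 should overlap with the pyridine ring and lower the barrier. It judged the two methyl groups to have a small net effect. The forecaster concluded that the barrier should lie below that of a plain ring without these groups.

How far should the breaking bond have stretched at the top of the climb? The forecaster expected C4-C8 to be stretched roughly midway between bonded and separated.

What should the transition state look like as a whole? The forecaster thought that conjugation of the ketene with the new alkene should favour the product side. It expected a central transition state, with the ring bonds and the rotation of the pyridine ring each partway toward the vinylketene.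

Does the path pause anywhere on the way? The path has a single stage, with a single imaginary frequency of 493i cm-1 at its transition state.

How high is the climb? What follows is enthalpy at ωB97M-V/def2-TZVP on geometries from B3LYP-D3(BJ)/def2-SVP in the gas phase wherever nothing else is named, with each barrier counted from the minimum at the reactant end of the path. With the saddle point and the minima on both sides kept as optimised at B3LYP-D3(BJ)/def2-SVP, the barrier in enthalpy above the minimum at the reactant end of the path in the gas phase comes to 21.1 kcal/mol at B3LYP-D3(BJ)/def2-SVP, 21.4 kcal/mol at B3LYP-D3(BJ)/6-31G(d), 23.9 kcal/mol at M06-2X/def2-TZVP, 27.3 kcal/mol at ωB97X-D/def2-SVP and 25.7 kcal/mol at ωB97M-V/def2-TZVP. The blind forecast of 26.0 kcal/mol for the barrier in enthalpy above the minimum at the reactant end of the path at ωB97M-V/def2-TZVP//B3LYP-D3(BJ)/def2-SVP in the gas phase came out 0.3 kcal/mol too high, which counts as a hit.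

What lies at the far end of the path? The vinylketene comes with a 6.7 kcal/mol reaction energy in enthalpy between the minima at the two ends of the path at ωB97M-V/def2-TZVP//B3LYP-D3(BJ)/def2-SVP in the gas phase.

Does a continuum medium move the barrier? Going from the gas phase to a conductor-like polarizable continuum model of acetonitrile at B3LYP-D3(BJ)/def2-SVP, in electronic energy, raises the barrier, counted from the minimum at the reactant end of the path, by 1.4 kcal/mol. In the second model of this solvent, going from the gas phase to the SMD (solvation model based on density) continuum model of acetonitrile at B3LYP-D3(BJ)/def2-SVP, in electronic energy, raises the barrier, counted from the minimum at the reactant end of the path, by 1.4 kcal/mol. A second solvent comes next: going from the gas phase to a conductor-like polarizable continuum model of toluene at B3LYP-D3(BJ)/def2-SVP, in electronic energy, moves the barrier, counted from the minimum at the reactant end of the path, by 0.8 kcal/mol, which counts as about the same. In its other model, going from the gas phase to the SMD (solvation model based on density) continuum model of toluene at B3LYP-D3(BJ)/def2-SVP, in electronic energy, moves the barrier, counted from the minimum at the reactant end of the path, by 0.9 kcal/mol, which counts as about the same.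

How long is the bond that goes? The optimised structures have C4-C8 measuring 1.58 Å at the reactant end of the path and C4-C8 measuring 2.14 Å at the transition state. The forecast of 2.10 Å for C4-C8 came out 0.04 Å too short, which counts as a hit.

What do charges and bond orders add? Charges are IAO charges and bond orders are Wiberg bond orders in the IAO basis, at B3LYP-D3(BJ)/def2-SVP. The carbonyl carbon appears as C4 with a charge of 0.37 e at the reactant end of the path and as C4 with a charge of 0.38 e at the transition state. The carbon bearing the pyridine ring appears as C8 with a charge of -0.17 e at the reactant end of the path and as C8 with a charge of -0.24 e at the transition state. The transition state then shows a C4-C8 bond order of 0.38, and C4-C8 has made 60% of its change in bond order. Around the rest of the ring it shows a C4-C5 bond order of 1.31, a C2-C8 bond order of 1.26 and a C5-C2 bond order of 1.39. As for the overall look of this structure, the blind forecast that the transition state would be central holds: the transition state is central.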